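Look first at the two molecules as drawn. In `CCS/[CH:5]=[CH:9]/[CH:4]=[CH2:3]`, an ethylthio group sits on C5, and C5 is double-bonded to C9; at the other end of the chain, C3 is a bare methylene end, double-bonded to C4. In `CCOC(=O)[C:1]#[CH:8]`, an ester group sits on C1, and C1 is triple-bonded to C8, which carries one hydrogen. Now the step itself: `CCS/[CH:5]=[CH:9]/[CH:4]=[CH2:3].CCOC(=O)[C:1]#[CH:8]>>CCOC(=O)[C:1]1=[CH:8][CH2:3][CH:4]=[CH:9][C@@H:5]1SCC`. What must change? Two bonds form, C3-C8 and C5-C1, and they close a ring of six atoms. C3-C4 drops to a single bond, C4-C9 rises to a double bond and C9-C5 drops to a single bond. The triple bond C8-C1 drops to a double bond.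

The step drawn here, read from left to right, is a Diels-Alder reaction with an alkyne as the dienophile.

Turning an acyl group about its bond to the alkyne carbon can give more than one saddle point, and only one of them is given here, so its barrier is not shown to be the lowest; in a check of twelve reactions of ester and ketone alkynes (b3lyp-d3bj with def2-svp, three starts each, one group turned) two or three were found, the next about as high as the lowest on ten.

What would you expect from the structures alone? The forecaster reasoned that a plain diene with an unactivated alkyne would face a high barrier. The forecaster thought that the sulfur on one partner and the ester on the other should narrow the frontier gap and bring the barrier down considerably. It expected an alkyne to react somewhat less readily than a comparable alkene. On the energy released, the forecaster argued that using up alkyne pi bonds should give more than using up those of an alkene. It expected the product to keep the ester conjugated with the new ring double bond, so the step should be strongly downhill.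

How high is the climb, then? The level is ωB97M-V/def2-TZVP//B3LYP-D3(BJ)/def2-SVP in the gas phase, the energies are given in electronic energy and a barrier is counted from the separated molecules, unless something else is named. The calculation gives a barrier that comes to 15.6 kcal/mol in electronic energy above the separated molecules at ωB97M-V/def2-TZVP//B3LYP-D3(BJ)/def2-SVP in the gas phase. The blind forecast of 20.0 kcal/mol for the barrier in electronic energy above the separated molecules at ωB97M-V/def2-TZVP//B3LYP-D3(BJ)/def2-SVP in the gas phase came out 4.4 kcal/mol too high.

Is that the only number you could quote for this saddle point? Bring in zero-point energy and you have a barrier that comes to 17.0 kcal/mol in electronic energy with zero-point energy above the separated molecules at ωB97M-V/def2-TZVP//B3LYP-D3(BJ)/def2-SVP in the gas phase. Enthalpy brings a barrier that comes to 16.3 kcal/mol in enthalpy above the separated molecules at ωB97M-V/def2-TZVP//B3LYP-D3(BJ)/def2-SVP in the gas phase. Pass to free energy and you meet a barrier that comes to 31.1 kcal/mol in free energy (harmonic, 1 atm) above the separated molecules at ωB97M-V/def2-TZVP//B3LYP-D3(BJ)/def2-SVP in the gas phase.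

What about the soft vibrations? The treatment after Grimme places each vibration's entropy between that of a harmonic oscillator and that of a free rotor, the softer the vibration the closer to the rotor, while zero-point energy and enthalpy stay harmonic. With that treatment you get a barrier that comes to 31.6 kcal/mol in free energy (low modes after Grimme, 1 atm) above the separated molecules at ωB97M-V/def2-TZVP//B3LYP-D3(BJ)/def2-SVP in the gas phase. The standard state comes next, with a barrier that comes to 29.2 kcal/mol in free energy (harmonic, 1 M) above the separated molecules at ωB97M-V/def2-TZVP//B3LYP-D3(BJ)/def2-SVP in the gas phase and a barrier that comes to 29.7 kcal/mol in free energy (low modes after Grimme, 1 M) above the separated molecules at ωB97M-V/def2-TZVP//B3LYP-D3(BJ)/def2-SVP in the gas phase.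

Now keep the geometries and change only the method. The barrier in electronic energy above the separated molecules in the gas phase, always with the saddle point and the minima on both sides as optimised at B3LYP-D3(BJ)/def2-SVP, comes to 7.0 kcal/mol at B3LYP-D3(BJ)/def2-SVP, 18.4 kcal/mol at B3LYP/6-31G(d), 11.8 kcal/mol at M06-2X/6-31G(d), 16.4 kcal/mol at ωB97X-D/def2-TZVP and 15.6 kcal/mol at ωB97M-V/def2-TZVP. You can also set three of these against the level of the geometry, one at a time. Going from B3LYP-D3(BJ)/def2-SVP to B3LYP/6-31G(d)//B3LYP-D3(BJ)/def2-SVP, in electronic energy in the gas phase, raises the barrier, counted from the separated molecules, by 11.4 kcal/mol. Next, going from B3LYP-D3(BJ)/def2-SVP to M06-2X/6-31G(d)//B3LYP-D3(BJ)/def2-SVP, in electronic energy in the gas phase, raises the barrier, counted from the separated molecules, by 4.8 kcal/mol. Finally, going from B3LYP-D3(BJ)/def2-SVP to ωB97X-D/def2-TZVP//B3LYP-D3(BJ)/def2-SVP, in electronic energy in the gas phase, raises the barrier, counted from the separated molecules, by 9.4 kcal/mol.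

Where does the step lead? The separated molecules give a reaction energy of -70.5 kcal/mol in electronic energy between the separate, relaxed molecules of the two sides at ωB97M-V/def2-TZVP//B3LYP-D3(BJ)/def2-SVP in the gas phase. The blind forecast of -46.0 kcal/mol for the reaction energy in electronic energy between the separate, relaxed molecules of the two sides at ωB97M-V/def2-TZVP//B3LYP-D3(BJ)/def2-SVP in the gas phase came out 24.5 kcal/mol too high. The path itself shows a reaction energy of -65.8 kcal/mol in electronic energy between the minima at the two ends of the path at ωB97M-V/def2-TZVP//B3LYP-D3(BJ)/def2-SVP in the gas phase. The calculation also holds a reaction energy of -66.4 kcal/mol in electronic energy between the minima at the two ends of the path at B3LYP-D3(BJ)/def2-SVP in the gas phase.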